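In `CC(=O)O/[CH:9]=[CH:3]/[CH2:5][SiH:8](C)C>>CC(=O)O[C@H:9]([CH:3]=[CH2:5])[SiH:8](C)C`, one bond has to be made, Si8-C9, and one has to be broken, Si8-C5. The step drawn here, read from left to right, is a 1,3-silyl shift of an allylsilane. The reactant, `CC(=O)O/[CH:9]=[CH:3]/[CH2:5][SiH:8](C)C`, is an open chain of neutral atoms, and its three-carbon backbone runs C9, C3, C5. The double bond lies between C9 and C3 and is drawn trans, with the acetoxy oxygen on C9 and the carbon C5 on C3 at opposite sides of it. Besides that oxygen, C9 bears one hydrogen. C3 also bears one hydrogen. C5 is a methylene carbon, and its remaining bond goes to Si8. The silicon atom bears one hydrogen and two methyl groups, and it keeps all three throughout. The acetoxy group is attached through its single-bonded oxygen, and the carbonyl and methyl of that ester group stand outside the list of changing bonds. C9 and C5 share no bond in the reactant; they are joined through C3 alone. Si8 therefore ends at the other end of the chain from where it starts. Along with the two silicon-carbon changes, C5-C3 rises to a double bond and C3-C9 drops to a single bond. The product, `[CH2:5]=[CH:3][C@@H:9](OC(C)=O)[SiH:8](C)C`, is an isomer of the reactant. What is new in it is the silicon-carbon bond at C9 and a terminal double bond, with C5 as its methylene end. C9 now bears hydrogen, the acetoxy oxygen, Si8 and the vinyl group, and it is a stereocentre, drawn as one configuration. Counted from the reactant at its lowest located minimum: electronic energies, gas phase, geometries from B3LYP-D3(BJ)/def2-SVP throughout. The barrier of this step: 57.4 kcal/mol at B3LYP/def2-SVP; 54.6 kcal/mol at B3LYP-D3(BJ)/def2-SVP; the move, -2.8 kcal/mol. Its class, 135 steps computed alike, has a median of -1.6 kcal/mol for that change, with eight of ten from -2.6 kcal/mol to -0.4 kcal/mol: this step lies under the lower end of that span. In eight of ten or more of these steps the class's median, added to the barrier at B3LYP/def2-SVP, gave the barrier at B3LYP-D3(BJ)/def2-SVP to within 1.2 kcal/mol: on a next step of the class computed alike allow for that much. For this step the sum is 55.8 kcal/mol and the barrier at B3LYP-D3(BJ)/def2-SVP 54.6 kcal/mol: 1.2 kcal/mol apart, within the allowance; that allowance is the span's longer side: a step can lie beyond the nearer end of the span and within the allowance; without the median added the miss is 2.8 kcal/mol; this step is itself among the 135 steps counted.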